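What sits on the reacting atoms? The step as drawn is `COC(=O)c1ccc(N2[CH2:1][CH:6]=[CH:9][CH2:7]2)cc1>>COC(=O)c1ccc(-n2[cH:1][cH:6][cH:9][cH:7]2)cc1.[H][H]`. C1 and C7 are the two ring carbons bonded to the nitrogen, with H1 on C1 and H7 on C7. C6 and C9 stand next to them, joined by the double bond of the ring, and the nitrogen bears a benzene ring with an ester group para to it. As drawn, from left to right, this step is a loss of dihydrogen from a five-membered ring (a 1,4-elimination across the ring). The H1-H7 bond forms, while H1-C1 and C7-H7 break.

What should such a step cost? The forecaster reasoned that the cost would lie in two strong carbon-hydrogen bonds that had to stretch before the bond between the hydrogens had much strength. It thought the nitrogen lone pair would help, and it expected the distant ester group to touch the barrier very little. The forecaster judged that the gain from the new ring's pi system and the new bond between the hydrogens would nearly cancel the loss of two carbon-hydrogen bonds, and it expected the product side to lie downhill.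

A number needs its terms named before it can be trusted. The level is ωB97M-V/def2-TZVP//B3LYP-D3(BJ)/def2-SVP in the gas phase, the energies are given in electronic energy and a barrier is counted from the reactant at its lowest located minimum, unless something else is named. The calculation gives a 57.1 kcal/mol barrier above the reactant at its lowest located minimum, in electronic energy at ωB97M-V/def2-TZVP//B3LYP-D3(BJ)/def2-SVP in the gas phase. The blind forecast of 46.0 kcal/mol for the barrier in electronic energy above the reactant at its lowest located minimum at ωB97M-V/def2-TZVP//B3LYP-D3(BJ)/def2-SVP in the gas phase proved 11.1 kcal/mol too low.

Is that figure tied to the kind of energy? The first correction brings a 52.1 kcal/mol barrier above the reactant at its lowest located minimum, in electronic energy with zero-point energy at ωB97M-V/def2-TZVP//B3LYP-D3(BJ)/def2-SVP in the gas phase. The enthalpy of activation is the difference in heat content between the saddle point and the reactant, with vibrational energy counted in both. On that footing the step has a 51.7 kcal/mol barrier above the reactant at its lowest located minimum, in enthalpy at ωB97M-V/def2-TZVP//B3LYP-D3(BJ)/def2-SVP in the gas phase. The next kind yields a 52.3 kcal/mol barrier above the reactant at its lowest located minimum, in free energy (harmonic, 1 atm) at ωB97M-V/def2-TZVP//B3LYP-D3(BJ)/def2-SVP in the gas phase. A different treatment of the low modes yields a 52.5 kcal/mol barrier above the reactant at its lowest located minimum, in free energy (low modes after Grimme, 1 atm) at ωB97M-V/def2-TZVP//B3LYP-D3(BJ)/def2-SVP in the gas phase. What of the standard state? One answer is a 52.3 kcal/mol barrier above the reactant at its lowest located minimum, in free energy (harmonic, 1 M) at ωB97M-V/def2-TZVP//B3LYP-D3(BJ)/def2-SVP in the gas phase. The other is a 52.5 kcal/mol barrier above the reactant at its lowest located minimum, in free energy (low modes after Grimme, 1 M) at ωB97M-V/def2-TZVP//B3LYP-D3(BJ)/def2-SVP in the gas phase.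

Does the figure depend on the method while the structures stay fixed? With the saddle point and the minima on both sides kept as optimised at B3LYP-D3(BJ)/def2-SVP, the barrier in electronic energy above the reactant at its lowest located minimum in the gas phase comes to 55.9 kcal/mol at B3LYP-D3(BJ)/def2-SVP, 58.0 kcal/mol at B3LYP-D3(BJ)/6-31G(d), 56.0 kcal/mol at B3LYP-D3(BJ)/def2-TZVP and 57.1 kcal/mol at ωB97M-V/def2-TZVP. From B3LYP-D3(BJ)/def2-SVP to B3LYP-D3(BJ)/6-31G(d)//B3LYP-D3(BJ)/def2-SVP the barrier, counted from the reactant at its lowest located minimum, rises by 2.1 kcal/mol; both barriers are in electronic energy in the gas phase. From B3LYP-D3(BJ)/def2-SVP to B3LYP-D3(BJ)/def2-TZVP//B3LYP-D3(BJ)/def2-SVP the barrier, counted from the reactant at its lowest located minimum, moves by 0.1 kcal/mol: the two values count as about the same; both barriers are in electronic energy in the gas phase.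

Does a surrounding continuum change the answer? At B3LYP-D3(BJ)/def2-SVP, in electronic energy, a conductor-like polarizable continuum model of acetonitrile in place of the gas phase moves the barrier, counted from the reactant at its lowest located minimum, by 0.3 kcal/mol: the two values count as about the same. At B3LYP-D3(BJ)/def2-SVP, in electronic energy, the SMD (solvation model based on density) continuum model of acetonitrile in place of the gas phase moves the barrier, counted from the reactant at its lowest located minimum, by 0.5 kcal/mol: the two values count as about the same. At B3LYP-D3(BJ)/def2-SVP, in electronic energy, a conductor-like polarizable continuum model of toluene in place of the gas phase moves the barrier, counted from the reactant at its lowest located minimum, by 0.1 kcal/mol: the two values count as about the same. At B3LYP-D3(BJ)/def2-SVP, in electronic energy, the SMD (solvation model based on density) continuum model of toluene in place of the gas phase moves the barrier, counted from the reactant at its lowest located minimum, by 0.5 kcal/mol: the two values count as about the same.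

Where does the step lead? The path ends with a reaction energy that comes to 11.4 kcal/mol between the minima at the two ends of the path, in electronic energy at ωB97M-V/def2-TZVP//B3LYP-D3(BJ)/def2-SVP in the gas phase. Its counterpart is a reaction energy that comes to 11.3 kcal/mol between the minima at the two ends of the path, in electronic energy at B3LYP-D3(BJ)/def2-SVP in the gas phase. The calculation adds a reaction energy that comes to 12.9 kcal/mol between the separate, relaxed molecules of the two sides, in electronic energy at ωB97M-V/def2-TZVP//B3LYP-D3(BJ)/def2-SVP in the gas phase. The blind forecast of -4.0 kcal/mol for the reaction energy in electronic energy between the separate, relaxed molecules of the two sides at ωB97M-V/def2-TZVP//B3LYP-D3(BJ)/def2-SVP in the gas phase proved 16.9 kcal/mol too low.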